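`[H]/N=[CH:2]/[O:5]C.C=[C:4]=[O:1]>>[H]/N=[CH:2]/[O:1][C:4](=C)[O:5]C`

As drawn, a methyl formimidate meets ketene, and the product carries the formimidoyl group and the methyl group on two oxygens of one carbon, which keeps its methylene end. Two bonds form, C4-O5 and C2-O1, and one breaks, C2-O5. The reacting atoms form a ring of four atoms at the transition state.

For the starting point of the path, the reactant end of the path is one complex in which the two partners lie side by side.

The IAO charges on the labelled atoms, at B3LYP-D3(BJ)/def2-SVP, in e, each at the reactant end of the path, at the transition state and at the product end: C4 0.44, 0.40, 0.39; O1 -0.29, -0.47, -0.31; C2 0.22, 0.26, 0.23; O5 -0.33, -0.23, -0.31.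

O1 is the oxygen of ketene, bound at the start to C4 alone. In the calculation, O1 is more negative at the transition state than at either end of the path: by 0.18 e than at the reactant end, by 0.16 e than at the product end.

O5 is the oxygen of the methoxy group, which sits between its methyl carbon and the imidate carbon C2. The computed charges show that on the way to the transition state O5 has become more positive by 0.10 e: the largest such shift among the labelled atoms.

Bond by bond, the Wiberg order (IAO basis, at B3LYP-D3(BJ)/def2-SVP) at the reactant end of the path, the transition state, the product end: C4-O5 0.01, 0.79, 1.08; C2-O1 0.00, 0.38, 1.03; C2-O5 1.08, 0.54, 0.00; C4-O1 2.04, 1.31, 0.96.

C4-O5 joins the methoxy oxygen to the central carbon of ketene, and C2-O1 joins the imidate carbon to the ketene oxygen. By the computed orders, of the bonds that form or break, C4-O5, which forms, has come furthest at the transition state, 73% of its change in bond order, and C2-O1, which forms, least, 37%.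

The synchronicity at the transition state is 0.82: it is counted only over the bonds that form or break (C4-O5, C2-O1 and C2-O5), not over those that only change their order, and 1 would mean that all of them have gone through the same share of their change in bond order.

The Wiberg orders of an atom's own changing bonds, summed at the reactant end of the path, then at the transition state, then at the product end: O1 (C2-O1 and C4-O1): 2.04, 1.69, 1.99, with its lowest value at the transition state; O5 (C4-O5 and C2-O5): 1.09, 1.33, 1.08, with its highest value at the transition state.

Where a labelled atom with two or more changing bonds is more negative at the transition state than at either end of the path, the sum of these bonds' orders is lowest at the transition state, by 0.10 or more against both ends, in 95 of every 100 such atoms in the steps computed for this set as this one was, neither lowest nor highest by that much in 5, and highest in 0; O1 belongs to the 95 with the lowest sum at the transition state.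

For the passage of the methoxy group from C2 to C4, the calculation finds a 48.4 kcal/mol barrier in electronic energy above the separated molecules at ωB97M-V/def2-TZVP//B3LYP-D3(BJ)/def2-SVP in the gas phase.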